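What can be trusted before any number is the drawing, so begin there: `O=c1o[cH:5][cH:7][cH:2][c:8]1F.C[Si](C)(C)[C:3]#[CH:9]>>C[Si](C)(C)[C:3]1=[CH:9][C@:8]2(F)C(=O)O[C@H:5]1[CH:7]=[CH:2]2`. The ring partner, `O=c1o[cH:5][cH:7][cH:2][c:8]1F`, carries fluorine on C8, and C5 is the ring carbon bonded to the ring oxygen. C5 and C8 face each other across the ring, linked on one side through C7 and C2 and on the other through the oxygen and the carbonyl carbon. The alkyne `C[Si](C)(C)[C:3]#[CH:9]` has its trimethylsilyl group on C3 and a hydrogen on C9. In `C1CC1[C:3]#[CH:9]` a cyclopropyl group stands on C3 instead, and nothing else is changed.

Two bonds form, C8-C9 and C5-C3, and C3 and C9 become a new bridge between C5 and C8. C2-C7 rises to a double bond. C8-C2 drops to a single bond, and C7-C5 drops to a single bond. C9-C3 is drawn triple in the alkyne and double in the product. The varied group therefore sits on an atom that gains a bond, and next to C9, the alkyne carbon that gains the other one.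

What has to be known? How high is each barrier? Does the exchange on C3 alter C5-C3 at the transition state, or C8-C9, or neither? Where does each reaction end?

Energies need a convention: barriers are counted from the separated molecules; unless something else is named they are given in electronic energy, in the gas phase, at ωB97M-V/def2-TZVP//B3LYP-D3(BJ)/def2-SVP. With the group on C3 exchanged, from the trimethylsilyl member to the cyclopropyl member the barrier in electronic energy above the separated molecules at ωB97M-V/def2-TZVP//B3LYP-D3(BJ)/def2-SVP in the gas phase goes up by 1.8 kcal/mol, from 19.5 kcal/mol to 21.3 kcal/mol.

A gap between two barriers leaves the saddle points themselves unexamined. The group stands on C3. The bond to ask about next is C5-C3, and then C8-C9. Comparing them requires a definition: the bond orders are of Wiberg's kind, in the IAO basis, at B3LYP-D3(BJ)/def2-SVP. How far has each bond come in each member, and how evenly do the two move? The two members are about the same in the mean share of their change in bond order that the two forming bonds have made, the share of its change in bond order that C8-C9 has made, the share of its change in bond order that C5-C3 has made and the synchronicity, all at the transition state. And where on the path does the saddle point stand? The transition state is early in both members.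

Now the far end of the path, the products `C[Si](C)(C)C1=C[C@@]2(F)C=C[C@@H]1OC2=O` and `O=C1O[C@@H]2C=C[C@@]1(F)C=C2C1CC1`. The reaction energy in electronic energy between the separate, relaxed molecules of the two sides at ωB97M-V/def2-TZVP//B3LYP-D3(BJ)/def2-SVP in the gas phase for the cyclopropyl member, -40.7 kcal/mol, is lower than that for the trimethylsilyl member, -34.5 kcal/mol.

A careful reader still asks how far the difference in barriers hangs on the method. The barrier in electronic energy above the separated molecules at B3LYP-D3(BJ)/def2-SVP in the gas phase for the cyclopropyl member, 17.4 kcal/mol, is higher than that for the trimethylsilyl member, 14.9 kcal/mol.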